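`CCOC(=O)/[CH:5]=[CH:2]/[CH2:8][Se@:6](C)=[O:1]`

Notes to self, reading the drawing. An ethyl ester sits directly on C5, one end of the C5-C2 double bond, which is drawn trans. C2 carries the methylene carbon C8, C8 is bonded to Se6, and Se6 bears a methyl group and a doubly bonded oxygen, O1. The step as drawn: `CCOC(=O)/[CH:5]=[CH:2]/[CH2:8][Se@:6](C)=[O:1]>>CCOC(=O)[C@H:5]([CH:2]=[CH2:8])[O:1][Se:6]C`.

As drawn, from left to right, this step is a [2,3]-sigmatropic rearrangement of an allylic sulfoxide or selenoxide (the Mislow-Evans type).

The reactant is one molecule, an unsaturated ethyl ester with a methyl selenoxide at the other end of its carbon chain, and the configuration at Se6 is drawn. C5 and C2 carry one hydrogen each, C8 carries two. The reacting atoms lie in one unbroken chain, O1, Se6, C8, C2, C5, and the two ends of that chain are the atoms that become bonded. At the saddle point these same atoms form a ring of five atoms. Both sides of the arrow hold the same atoms, and the ester group, its ethyl group and the methyl group on selenium are drawn unchanged.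

Now bond by bond. C5-O1 forms: C5 now bears its hydrogen, the ester group, C2 and O1, and it is a drawn stereocentre in the product. C8-Se6 breaks, and Se6 is left with O1 and the methyl group. The C5-C2 double bond drops to a single bond and C2-C8 rises to a double bond. C2 and C8 are now a vinyl group on C5, with C8 as its terminal methylene. Se6-O1 drops to a single bond, and O1 now links C5 to Se6.

Counted from the reactant at its lowest located minimum; in this class one molecule passes through the saddle point; all at B3LYP-D3(BJ)/def2-SVP in the gas phase, the geometries and harmonic frequencies too. Zero-point energy is what a molecule's vibrations keep at absolute zero; a barrier takes in its change from starting point to saddle point. A correction of -0.6 kcal/mol leads from 8.9 kcal/mol in electronic energy to 8.3 kcal/mol with zero-point energy. Over 114 counted reactions of the class: a median of -0.7 kcal/mol, -1.0 kcal/mol to -0.5 kcal/mol for four in five. A margin of 0.3 kcal/mol around the electronic barrier less 0.7 kcal/mol took in at least four in five of these reactions: keep it for a further reaction. Here: 8.2 kcal/mol with the median correction, 8.3 kcal/mol by the calculation: 0.1 kcal/mol apart, inside the margin. B3LYP-D3(BJ)/def2-SVP puts this step's electronic barrier too low: on the same geometries ωB97M-V/def2-TZVP gives 17.7 kcal/mol.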